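Notes to self on `O=[S:1]1(=O)[CH2:5][CH:4]=[CH:9][C@H:8]1F>>O=[S:1]=O.F/[CH:8]=[CH:9]\[CH:4]=[CH2:5]`: the bonds to track are C5-S1 and C8-S1, and both break. On the carbon side, C5-C4 rises to a double bond, C9-C8 rises to a double bond, and C4-C9 drops to a single bond. No bond forms between atoms that were apart: C5, C4, C9 and C8 stay one chain of four carbons, and S1 leaves with both of its oxygens.

Reading the reactant again: S1 sits in a five-membered ring with C5, C4, C9 and C8, and the fluorine is on C8. One molecule goes in and two come out.

As drawn, from left to right, this step is a cheletropic loss of sulfur dioxide from a 3-sulfolene to a diene.

Now the thing I keep getting sloppy about: one saddle point can be quoted as several barriers, all of them correct. So, for this step, how high is the saddle point? From which point on the energy surface is that height taken? And how far does the number move when the geometries stay and only the level of theory changes?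

I need the convention fixed for everything below: what follows is electronic energy at ωB97M-V/def2-TZVP on geometries from B3LYP-D3(BJ)/def2-SVP in the gas phase wherever nothing else is named, with each barrier counted from the reactant at its lowest located minimum.

The calculation assigns this step a 31.9 kcal/mol barrier in electronic energy above the reactant at its lowest located minimum at ωB97M-V/def2-TZVP//B3LYP-D3(BJ)/def2-SVP in the gas phase.

That settles the height from one starting point. There is a second one to keep apart in my notes: the minimum that the path itself reaches at its reactant end, which is a structure of its own and has its own entry. From that minimum, the step has a 31.9 kcal/mol barrier in electronic energy above the minimum at the reactant end of the path at ωB97M-V/def2-TZVP//B3LYP-D3(BJ)/def2-SVP in the gas phase.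

Next, the level of theory, with one saddle point and one set of minima throughout. Side by side, the barrier in electronic energy above the reactant at its lowest located minimum in the gas phase, always with the saddle point and the minima on both sides as optimised at B3LYP-D3(BJ)/def2-SVP, comes to 17.5 kcal/mol at B3LYP-D3(BJ)/def2-SVP, 26.5 kcal/mol at M06-2X/6-31G(d), 29.3 kcal/mol at M06-2X/def2-TZVP, 25.5 kcal/mol at ωB97X-D/def2-SVP and 31.9 kcal/mol at ωB97M-V/def2-TZVP.

Each of these can also be read as a shift from the level that supplied the geometries. Taking them one at a time, set against B3LYP-D3(BJ)/def2-SVP, M06-2X/6-31G(d)//B3LYP-D3(BJ)/def2-SVP raises the barrier, counted from the reactant at its lowest located minimum, by 9.1 kcal/mol, both in electronic energy in the gas phase. Going on to a second level, set against B3LYP-D3(BJ)/def2-SVP, M06-2X/def2-TZVP//B3LYP-D3(BJ)/def2-SVP raises the barrier, counted from the reactant at its lowest located minimum, by 11.9 kcal/mol, both in electronic energy in the gas phase. For a third, set against B3LYP-D3(BJ)/def2-SVP, ωB97X-D/def2-SVP//B3LYP-D3(BJ)/def2-SVP raises the barrier, counted from the reactant at its lowest located minimum, by 8.0 kcal/mol, both in electronic energy in the gas phase.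

Last question: where does the step lead? The path ends at the two products, `O=S=O` and `C=C/C=C\F`. For that end of the path the calculation has an 8.6 kcal/mol reaction energy in electronic energy between the minima at the two ends of the path at ωB97M-V/def2-TZVP//B3LYP-D3(BJ)/def2-SVP in the gas phase. Beside it stands a -5.3 kcal/mol reaction energy in electronic energy between the minima at the two ends of the path at B3LYP-D3(BJ)/def2-SVP in the gas phase.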